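Student: Which way round does `[O-][N+]#CC(F)(F)F` add across the carbon-carbon double bond of `O=C/C=C/C(F)(F)F`?

Tutor: Start with the bonds that have to be made and broken, and write the labels on both molecules: `FC(F)(F)[C:8]#[N+:5][O-:9]` and `O=C/[CH:1]=[CH:7]/C(F)(F)F`. On one side stands the chain C8, N5, O9, with a trifluoromethyl group on C8, a triple bond drawn between C8 and N5, and formal charges on N5 and O9. On the other side stands the double bond C1-C7, with the formyl group on C1 and a trifluoromethyl group on C7. The two ends of the chain, C8 and O9, each take a new bond to one carbon of that double bond, so a ring of five atoms closes. C1-C7 drops to a single bond in the same step, and C8-N5 is drawn as a double bond in either product.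

Now look at the fork. Each path makes one new carbon-carbon bond and one new carbon-oxygen bond, and the paths differ in which carbon of the double bond takes which partner. On the formyl-bearing carbon at oxygen path, C8-C7 forms and O9-C1 forms, giving `O=C[C@H:1]1[O:9][N:5]=[C:8](C(F)(F)F)[C@@H:7]1C(F)(F)F`. Walk round that ring from O9: N5, C8, C7, C1, and back to O9. On the formyl-bearing carbon at carbon path, C8-C1 forms and O9-C7 forms, giving `O=C[C@@H:1]1[C:8](C(F)(F)F)=[N:5][O:9][C@H:7]1C(F)(F)F`. Walk round this ring from O9: N5, C8, C1, C7, and back to O9.

Before we compare them, one convention: by bond order is meant the Wiberg bond order in the IAO basis, by charge the IAO charge, at B3LYP-D3(BJ)/def2-SVP. Three questions are open. How far along is each path at its transition state? How high is each barrier? And in what do the two transition states differ?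

On both paths the reacting atoms form a ring of five atoms at the transition state, and in both transition states the formyl group is s-cis to the C1-C7 double bond. How far along are they? The transition state is early in both paths. Next, look at C1 and C7, the two atoms that change partners between the paths. On one path C1 meets O9 and C7 meets C8; on the other, C1 meets C8 and C7 meets O9. What charge does each carry at the saddle point? The calculation finds -0.17 e on C7 at the transition state of the formyl-bearing carbon at oxygen path and -0.15 e on C1. Beside these stand -0.20 e on C1 at the transition state of the formyl-bearing carbon at carbon path and -0.13 e on C7.

Now the energies. Unless something else is named, an energy here is an electronic energy at ωB97M-V/def2-TZVP on geometries from B3LYP-D3(BJ)/def2-SVP in the gas phase, and a barrier is counted from the separated molecules. Both paths start from the same two molecules. How high is each barrier? Going from the formyl-bearing carbon at carbon path to the formyl-bearing carbon at oxygen path lowers the barrier in electronic energy above the separated molecules at ωB97M-V/def2-TZVP//B3LYP-D3(BJ)/def2-SVP in the gas phase by 2.0 kcal/mol, from 11.6 kcal/mol to 9.6 kcal/mol. For the verdict, the formyl-bearing carbon at oxygen path is favoured over the formyl-bearing carbon at carbon path, of the paths computed.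

Do the two products differ in reaction energy? The reaction energy in electronic energy between the separate, relaxed molecules of the two sides at ωB97M-V/def2-TZVP//B3LYP-D3(BJ)/def2-SVP in the gas phase on the formyl-bearing carbon at carbon path, -52.6 kcal/mol, and that on the formyl-bearing carbon at oxygen path, -52.4 kcal/mol, are about the same.

That leaves the transition states themselves. How evenly have the two forming bonds of each path come along? The synchronicity at the transition state of the formyl-bearing carbon at oxygen path, 0.78, is smaller than that at the transition state of the formyl-bearing carbon at carbon path, 0.95. As for the remaining measures of the two saddle points, the two paths are about the same in the mean share of their change in bond order that the two forming bonds have made, the charge on C8 and the charge on O9, all at the transition state.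

One comparison remains, on the energies from the geometry calculations themselves. The barrier in electronic energy above the separated molecules at B3LYP-D3(BJ)/def2-SVP in the gas phase on the formyl-bearing carbon at oxygen path, 4.0 kcal/mol, is lower than that on the formyl-bearing carbon at carbon path, 6.8 kcal/mol.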